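The question: how high is the barrier of the step `C[C@@]1(C[OH:4])NC(=O)N(c2ccc(F)c(C(F)(F)F)c2)C1=O.Cn1cc[n+:3]([C:8](C)=O)c1.CC(=O)[O-:7]>>C[C@@]1(C[O:4][C:8](C)=O)NC(=O)N(c2ccc(F)c(C(F)(F)F)c2)C1=O.CC(=O)[OH:7].Cn1cc[n:3]c1`, and how long are O4-C8 and H4-O7 in the transition state?

The forecaster reasoned that the acetate would pull H4 off the hydroxyl group as O4 attacked C8. It reasoned that neutral methylimidazole would leave C8 as C8-N3 broke. The forecaster pictured the cation and anion as a tightly bound ion pair in the gas phase. It judged that this attraction would deepen the reactant minimum. The forecaster judged the acetyl methylimidazolium a very reactive electrophile with an excellent neutral leaving group. It concluded that C8 would need little driving force. The forecaster thought the hydroxyl oxygen only a modest nucleophile until its proton was largely removed. It judged acetate a weaker base in the gas phase than an alkoxide. The forecaster expected the proton to move late with the forming O4-C8 bond because that bond should make the hydroxyl group much more acidic. The forecaster expected O4-C8 to be clearly longer than a finished bond and well inside contact range. It expected H4 to sit somewhat nearer O7 than O4. It argued that the activated electrophile and the base in place should keep the barrier down. It reasoned that the lost ion-pair attraction and the organised cyclic arrangement should keep the barrier from vanishing.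

As drawn, the step is an acyl transfer from an acyl imidazolium ion to an alcohol, with a carboxylate taking the proton.

As drawn, O4 of the substrate carries H4 in a primary hydroxyl group, C8 is the acetyl carbon bonded to N3 of the cationic ring, and O7 is the charged oxygen of the acetate. On the product side, O4 is bonded to C8 in an ester group, the former H4 is bonded to O7 in acetic acid, and N3 is a neutral ring nitrogen. O4-C8 and H4-O7 form; C8-N3 and O4-H4 break.

For the energies, barriers count from the minimum at the start of the path, in gas-phase electronic energy; at the start of the path the molecules lie together as one complex. The origin of the geometries and energies is a neural network potential, OrbMol v2. The potential approximates ωB97M-V with def2-TZVPD. A small network trained on like steps at the potential's target DFT level corrected the electronic energies. The calculation puts the step at an activation barrier of 3.6 kcal/mol, and the blind forecast of 10.0 kcal/mol for the barrier proved 6.4 kcal/mol too high. For the whole step there is a reaction energy that comes to -20.8 kcal/mol from start to end of the path, with the products still together as one complex. Only one starting arrangement and conformer of the partners was followed.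

Now the geometry. The bond orders are Wiberg's, taken from GFN2-xTB. The bond to the leaving group shows C8-N3 measuring 1.46 Å at the reactant end of the path and C8-N3 measuring 1.51 Å in the transition state. The saddle point has C8-N3 with a bond order of 0.83. The hydroxyl group gives O4-H4 at 1.02 Å in the path's first minimum and O4-H4 measuring 1.23 Å in the transition state. Beside it stands O4-H4 with a bond order of 0.36.

The carbon-oxygen bond of the ester comes next. The computed structure shows an O4-C8 length of 1.97 Å in the transition structure, and the guess of 1.75 Å for O4-C8 ended up 0.22 Å too short. Alongside stands O4-C8 with a bond order of 0.32, and the finished ester link has O4-C8 at 1.38 Å at the product end of the path.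

The remaining bond belongs to the acetic acid. Its computed values are H4-O7 measuring 0.98 Å at the product end and H4-O7 with a bond order of 0.47 at the saddle. The saddle point itself has H4-O7 of length 1.18 Å at the saddle, and the forecast of 1.20 Å for H4-O7 lay 0.02 Å too long. Electronic energies include no zero-point energy, while a hydrogen moves in this step. The path ends with the imidazole off the carbon, and a shallow adduct in between cannot be ruled out at the reference level.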